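I have the step in front of me: `COB(OC)[C:7]1=[CH:1][C@H:10]2[O:4][C:3](=O)[C@:9]1(F)[CH:8]=[CH:2]2>>O=[C:3]=[O:4].COB(OC)[c:7]1[c:9](F)[cH:8][cH:2][cH:10][cH:1]1`. C9 carries the fluorine. C7, next to it, carries the boron atom with its two methoxy groups. C3 is the carbonyl carbon, bonded to C9 and to O4. O4 is the ring oxygen on C10, and C10 carries one hydrogen. The reactant holds a six-membered carbon ring with two double bonds. A two-atom bridge spans that ring. The two bonds that break are C9-C3 and C10-O4. As drawn, from left to right, this step is a retro-Diels-Alder loss of carbon dioxide from the bicyclic adduct of a 2-pyrone and an alkyne. Once both are gone, C3 leaves with O4 and its carbonyl oxygen as carbon dioxide, and the six ring carbons remain as the benzene ring of `COB(OC)c1ccccc1F`.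

The first question is how high the climb is. The forecaster reasoned that the fluorine on C9 would ease the stretch of C9-C3. The forecaster reasoned that the boron group on C7 would help spread the electron density developing in the new ring. The forecaster judged that this help should keep the barrier accessible. The second question is where the step ends. The forecaster expected the new ring and carbon dioxide to pull the step strongly downhill.

Now I need a number. What follows is electronic energy at ωB97M-V/def2-TZVP on geometries from B3LYP-D3(BJ)/def2-SVP in the gas phase wherever nothing else is named, with each barrier counted from the reactant at its lowest located minimum. The climb to the saddle point comes out as a barrier of 18.5 kcal/mol in electronic energy above the reactant at its lowest located minimum at ωB97M-V/def2-TZVP//B3LYP-D3(BJ)/def2-SVP in the gas phase. On that barrier, the blind forecast of 27.0 kcal/mol for the barrier in electronic energy above the reactant at its lowest located minimum at ωB97M-V/def2-TZVP//B3LYP-D3(BJ)/def2-SVP in the gas phase came out 8.5 kcal/mol too high.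

That was bare electronic energy. I go through the other kinds, one at a time. Zero-point energy is the vibrational energy that every molecule keeps even in its lowest state. With that term I write down a barrier of 16.9 kcal/mol in electronic energy with zero-point energy above the reactant at its lowest located minimum at ωB97M-V/def2-TZVP//B3LYP-D3(BJ)/def2-SVP in the gas phase. Enthalpy is next, and I get a barrier of 17.0 kcal/mol in enthalpy above the reactant at its lowest located minimum at ωB97M-V/def2-TZVP//B3LYP-D3(BJ)/def2-SVP in the gas phase. Free energy brings me to a barrier of 16.6 kcal/mol in free energy (harmonic, 1 atm) above the reactant at its lowest located minimum at ωB97M-V/def2-TZVP//B3LYP-D3(BJ)/def2-SVP in the gas phase. Now the low modes get their own treatment, and I note a barrier of 16.7 kcal/mol in free energy (low modes after Grimme, 1 atm) above the reactant at its lowest located minimum at ωB97M-V/def2-TZVP//B3LYP-D3(BJ)/def2-SVP in the gas phase. The standard state comes last. For the harmonic modes I have a barrier of 16.6 kcal/mol in free energy (harmonic, 1 M) above the reactant at its lowest located minimum at ωB97M-V/def2-TZVP//B3LYP-D3(BJ)/def2-SVP in the gas phase. For the treated low modes I have a barrier of 16.7 kcal/mol in free energy (low modes after Grimme, 1 M) above the reactant at its lowest located minimum at ωB97M-V/def2-TZVP//B3LYP-D3(BJ)/def2-SVP in the gas phase.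

Now I keep the geometries and change the level. The barrier in electronic energy above the reactant at its lowest located minimum in the gas phase, always with the saddle point and the minima on both sides as optimised at B3LYP-D3(BJ)/def2-SVP, comes to 13.3 kcal/mol at B3LYP-D3(BJ)/def2-SVP, 13.1 kcal/mol at B3LYP/6-31G(d), 19.4 kcal/mol at M06-2X/6-31G(d), 16.8 kcal/mol at PBE0-D3(BJ)/def2-SVP and 18.5 kcal/mol at ωB97M-V/def2-TZVP. I compare each level with the one that made the geometries. Taking the first pair, going from B3LYP-D3(BJ)/def2-SVP to B3LYP/6-31G(d)//B3LYP-D3(BJ)/def2-SVP, in electronic energy in the gas phase, moves the barrier, counted from the reactant at its lowest located minimum, by 0.2 kcal/mol, which counts as about the same. For the second pair, going from B3LYP-D3(BJ)/def2-SVP to M06-2X/6-31G(d)//B3LYP-D3(BJ)/def2-SVP, in electronic energy in the gas phase, raises the barrier, counted from the reactant at its lowest located minimum, by 6.1 kcal/mol. In the third pair, going from B3LYP-D3(BJ)/def2-SVP to PBE0-D3(BJ)/def2-SVP//B3LYP-D3(BJ)/def2-SVP, in electronic energy in the gas phase, raises the barrier, counted from the reactant at its lowest located minimum, by 3.5 kcal/mol.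

Where does the step lead? The path ends with a reaction energy in electronic energy between the minima at the two ends of the path at ωB97M-V/def2-TZVP//B3LYP-D3(BJ)/def2-SVP in the gas phase that comes to -48.3 kcal/mol. I also note a reaction energy in electronic energy between the minima at the two ends of the path at B3LYP-D3(BJ)/def2-SVP in the gas phase that comes to -53.8 kcal/mol. Last I take a reaction energy in electronic energy between the separate, relaxed molecules of the two sides at ωB97M-V/def2-TZVP//B3LYP-D3(BJ)/def2-SVP in the gas phase that comes to -45.8 kcal/mol. The blind forecast of -45.0 kcal/mol for the reaction energy in electronic energy between the separate, relaxed molecules of the two sides at ωB97M-V/def2-TZVP//B3LYP-D3(BJ)/def2-SVP in the gas phase came out 0.8 kcal/mol too high, which counts as a hit.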